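We start at the reactant end of the path and put the whole step on the board: `C[C@@:9]12[C@H](Oc3ccccc3)C[C@@H:1]([N:6]=[N:3]1)[N:8]=[N:7]2>>C[C:9]1=[N:3][N:6]=[CH:1]C[C@H]1Oc1ccccc1.[N:8]#[N:7]`. As drawn, from left to right, this step is a retro-Diels-Alder loss of dinitrogen from the bicyclic adduct of an azine and an alkene.

Let us walk round the reactant, `C[C@:9]12[N:3]=[N:6][C@H:1](C[C@H]1Oc1ccccc1)[N:8]=[N:7]2`, atom by atom. C9 carries the methyl group and is bonded to N3, to N7 and to the carbon that bears the phenoxy group. C1 carries one hydrogen and is bonded to N6, to N8 and to a methylene carbon, and that methylene carbon is joined to the phenoxy-bearing carbon. So C9 and C1 are the two bridgeheads, and three bridges of two atoms each run between them: N3 and N6, doubly bonded to each other; N7 and N8, also doubly bonded; and the two carbons.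

Two bonds break as drawn, C9-N7 and N8-C1, and N7 and N8 leave as `N#N`. The six-membered ring of `C[C:9]1=[N:3][N:6]=[CH:1]C[C@H]1Oc1ccccc1` holds C9, N3, N6, C1 and the two carbons. In that drawn product C9-N3 rises to a double bond, C1-N6 rises to a double bond, and N6-N3 drops to a single bond. The methyl group and the phenoxy group keep their places in the drawing.

Two conventions go on the board now. Throughout, the setting, unless another is named: electronic energy, B3LYP-D3(BJ)/def2-SVP, the gas phase; a barrier is measured from the minimum at the reactant end of the path. Also, by bond order is meant the Wiberg bond order in the IAO basis, by charge the IAO charge.

We put our eye on C9 and C1 and on the two bonds that tie them to N7 and N8. 1% into the stretch of the path in which the bonds change, the electronic energy at B3LYP-D3(BJ)/def2-SVP in the gas phase stands at 1.6 kcal/mol above the minimum at the reactant end of the path; C9-N7 is 1.55 Å long (bond order 0.89), N8-C1 is 1.52 Å long (0.92).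

Where on this stretch does the transition state lie? The transition state comes at 29% of the stretch of the path in which the bonds change. How high does it stand? The saddle point carries a barrier of 8.7 kcal/mol in electronic energy above the minimum at the reactant end of the path at B3LYP-D3(BJ)/def2-SVP in the gas phase. Beside it we write a barrier of 11.8 kcal/mol in electronic energy above the minimum at the reactant end of the path at ωB97M-V/def2-TZVP//B3LYP-D3(BJ)/def2-SVP in the gas phase.

How far have C9-N7 and N8-C1 gone at that saddle point? At the transition state the two breaking bonds stand, on average, at 41% of their change in bond order; under 40% counts as early and over 60% as late, so it is central; the per cent of the stretch measures something else, the place on the way. At the transition state, C9-N7 and N8-C1 are about equally far along.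

Do the two bonds change together along the path, or one after the other? Along the path C9-N7 and N8-C1 change together. The path runs in one stage. We mark C9-N7 and N8-C1 on the stretch. C9-N7 has made half of its change by 34% of the stretch of the path in which the bonds change, and N8-C1 has made half of its change by 36% of that stretch.

Now we return to C9, N7, N8 and C1. 50% into the stretch of the path in which the bonds change, the electronic energy at B3LYP-D3(BJ)/def2-SVP in the gas phase stands at 2.4 kcal/mol above the minimum at the reactant end of the path; C9-N7 is 2.02 Å long (bond order 0.28), N8-C1 is 2.00 Å long (0.30).

At 50% of that stretch the path is not yet at its end: the energy there lies 37.7 kcal/mol above the minimum at the product end of the path. For the whole step the calculation gives a reaction energy in electronic energy between the minima at the two ends of the path at B3LYP-D3(BJ)/def2-SVP in the gas phase that comes to -35.3 kcal/mol.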